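As drawn, the reaction `CO[C:6](=[O:2])[CH-:8][N+:4]#[C:9]c1ccc(Cl)cc1>>CO[c:6]1[o:2][c:9](-c2ccc(Cl)cc2)[n:4][cH:8]1` has a chlorophenyl group on C9 and, on C6, a methoxy group beside the carbonyl oxygen O2. C8 bears one hydrogen and the formal negative charge. It stands between C6 and N4, and N4 carries the formal positive charge and is triply bonded to C9. O2 and C9 are therefore linked through the chain of C6, C8 and N4.

The step drawn here, read from left to right, is a ring closure of a C-acyl nitrile ylide to an oxazole.

One bond is drawn as new: C9-O2 forms. The carbonyl bond C6-O2 drops to a single bond, and C8-C6 gains double-bond character. C9-N4 is drawn as a triple bond on the left and as part of the ring on the right. The product has a five-membered ring.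

Several questions are open. How far apart are O2 and C9 at the transition state? How far has C9-O2 come there, and how much have C6-O2, C8-C6 and C9-N4 changed? Do the two atoms that meet change their charges on the way? How high is the climb, and where does the step end?

The saddle point has a single imaginary frequency of 195i cm-1. Its geometry shows a C9-O2 distance of 2.26 Å at the transition state, and the finished ring has a C9-O2 distance of 1.38 Å at the product end of the path.

For the electronic description, the charges are IAO charges and the bond orders are of Wiberg's kind, in the IAO basis, at B3LYP-D3(BJ)/def2-SVP. C9-O2 has made 19% of its change in bond order at the transition state. The new bond stands at a bond order of 0.22 for C9-O2, and the carbonyl bond shows a bond order of 1.52 for C6-O2. Along the chain, the optimised structure has a bond order of 1.20 for C8-C6 and a bond order of 2.11 for C9-N4.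

Turning to the atoms that meet, the calculation finds -0.51 e on O2 at the reactant end of the path and -0.51 e on O2 at the transition state. The partner atom of the new bond carries 0.15 e on C9 at the reactant end of the path and 0.23 e on C9 at the transition state.

Placed on the path as a whole, this is an early transition state, and the path runs in one stage.

That leaves the energies, and the level is PBE0-D3(BJ)/def2-TZVP//B3LYP-D3(BJ)/def2-SVP in the gas phase, the energies are given in free energy (harmonic, 1 M) and a barrier is counted from the minimum at the reactant end of the path, unless something else is named. The calculation gives the climb as a barrier of 7.8 kcal/mol in free energy (harmonic, 1 M) above the minimum at the reactant end of the path at PBE0-D3(BJ)/def2-TZVP//B3LYP-D3(BJ)/def2-SVP in the gas phase. For the end of the step, the computed value is a -23.7 kcal/mol reaction energy in free energy (harmonic, 1 M) between the minima at the two ends of the path at PBE0-D3(BJ)/def2-TZVP//B3LYP-D3(BJ)/def2-SVP in the gas phase.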